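I look at the partners before anything else. In `C[CH:1]=[N+:4]=[N-:6]` a methyl group sits on C1, and C1 is bonded to N4. In `CCS[CH:2]=[CH2:5]` an ethylthio group sits on C2, while C5 is a bare methylene end. Drawn whole, the step is `C[CH:1]=[N+:4]=[N-:6].CCS[CH:2]=[CH2:5]>>CCS[C@@H:2]1[C@@H:1](C)[N:4]=[N:6][CH2:5]1`. The step drawn here, read from left to right, is a 1,3-dipolar cycloaddition of a diazo compound to an alkene. I commit to the bookkeeping now: C1-C2 forms, N6-C5 forms, C2-C5 drops to a single bond and C1-N4 drops to a single bond. The product has a five-membered ring.

What should the barrier look like from the structures? The forecaster reasoned that the ethylthio group would raise the occupied orbital of the alkene and put the bigger coefficient on C5. The natural pairing would then send C1 to C5. It reasoned that the drawn pairing would be the poorer orbital match, so the barrier should sit above that of the opposite orientation. The forecaster thought sulfur would soften this penalty. The methyl group on C1 should add a small upward nudge at the forming C1-C2 bond.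

And the energy of the whole step? The forecaster reasoned that two pi bonds would be traded for two sigma bonds. It expected a strong nitrogen-nitrogen double bond in the ring and a negative reaction energy. It thought the substituents on both partners would cost a little.

Now I need a number. What follows is electronic energy at ωB97M-V/def2-TZVP on geometries from B3LYP-D3(BJ)/def2-SVP in the gas phase, with each barrier counted from the separated molecules, wherever nothing else is named. At the transition state the reacting atoms form a ring of five atoms. The calculation places that saddle point at a 13.0 kcal/mol barrier in electronic energy above the separated molecules at ωB97M-V/def2-TZVP//B3LYP-D3(BJ)/def2-SVP in the gas phase. The blind forecast of 17.0 kcal/mol for the barrier in electronic energy above the separated molecules at ωB97M-V/def2-TZVP//B3LYP-D3(BJ)/def2-SVP in the gas phase was 4.0 kcal/mol too high.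

Next I move the zero. Counting from the complex of the two partners, the calculation has a 16.3 kcal/mol barrier in electronic energy above the complex of the two partners at ωB97M-V/def2-TZVP//B3LYP-D3(BJ)/def2-SVP in the gas phase. I want the same question on the level of the geometries. Counted from the complex of the two partners the barrier in electronic energy at B3LYP-D3(BJ)/def2-SVP in the gas phase is 4.9 kcal/mol higher than counted from the separated molecules. One caution: in a basis of this size each partner borrows the other's basis functions once the two are close, which lowers the complex and the transition state by a few kcal/mol against the separated molecules (basis-set superposition).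

I keep the structures fixed now and change the method. With the saddle point and the minima on both sides kept as optimised at B3LYP-D3(BJ)/def2-SVP, the barrier in electronic energy above the separated molecules in the gas phase comes to 10.2 kcal/mol at B3LYP-D3(BJ)/def2-SVP, 10.6 kcal/mol at M06-2X/6-31G(d), 10.9 kcal/mol at PBE0-D3(BJ)/def2-TZVP, 15.6 kcal/mol at ωB97X-D/def2-TZVP and 13.0 kcal/mol at ωB97M-V/def2-TZVP. I take each comparison with the reference in turn. With B3LYP-D3(BJ)/def2-SVP as the reference, M06-2X/6-31G(d)//B3LYP-D3(BJ)/def2-SVP moves the barrier, counted from the separated molecules, by no more than 0.4 kcal/mol, in electronic energy in the gas phase: the two values count as about the same. Second, with B3LYP-D3(BJ)/def2-SVP as the reference, PBE0-D3(BJ)/def2-TZVP//B3LYP-D3(BJ)/def2-SVP moves the barrier, counted from the separated molecules, by no more than 0.7 kcal/mol, in electronic energy in the gas phase: the two values count as about the same. Third, with B3LYP-D3(BJ)/def2-SVP as the reference, ωB97X-D/def2-TZVP//B3LYP-D3(BJ)/def2-SVP gives a barrier, counted from the separated molecules, that is 5.4 kcal/mol higher, in electronic energy in the gas phase.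

Last comes a continuum solvent, with two models for each of two solvents. I begin with one solvent. The barrier, counted from the separated molecules, rises by 1.1 kcal/mol on the way from the gas phase into a conductor-like polarizable continuum model of acetonitrile, at B3LYP-D3(BJ)/def2-SVP, in electronic energy. Its second model comes next. The barrier, counted from the separated molecules, moves by 0.5 kcal/mol on the way from the gas phase into the SMD (solvation model based on density) continuum model of acetonitrile, at B3LYP-D3(BJ)/def2-SVP, in electronic energy: the two values count as about the same. I turn to the other solvent. The barrier, counted from the separated molecules, moves by 0.6 kcal/mol on the way from the gas phase into a conductor-like polarizable continuum model of toluene, at B3LYP-D3(BJ)/def2-SVP, in electronic energy: the two values count as about the same. One model remains. The barrier, counted from the separated molecules, moves by 0.1 kcal/mol on the way from the gas phase into the SMD (solvation model based on density) continuum model of toluene, at B3LYP-D3(BJ)/def2-SVP, in electronic energy: the two values count as about the same.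

Where does the step lead? The path ends with a reaction energy of -36.8 kcal/mol in electronic energy between the minima at the two ends of the path at ωB97M-V/def2-TZVP//B3LYP-D3(BJ)/def2-SVP in the gas phase. The geometry's method gives a reaction energy of -29.0 kcal/mol in electronic energy between the minima at the two ends of the path at B3LYP-D3(BJ)/def2-SVP in the gas phase. The two sides also show a reaction energy of -40.0 kcal/mol in electronic energy between the separate, relaxed molecules of the two sides at ωB97M-V/def2-TZVP//B3LYP-D3(BJ)/def2-SVP in the gas phase. The blind forecast of -38.0 kcal/mol for the reaction energy in electronic energy between the separate, relaxed molecules of the two sides at ωB97M-V/def2-TZVP//B3LYP-D3(BJ)/def2-SVP in the gas phase was 2.0 kcal/mol too high, which counts as a hit.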